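`CO/[CH:8]=[CH:3]/[CH:2]=[CH2:4].C/[CH:5]=[CH:1]/C=O`

Start with the drawn structures. Both reactions use the same diene, `[CH2:4]=[CH:2]/[CH:3]=[CH:8]/OC`, and its labelled atoms run C8, C3, C2, C4. A methoxy group sits on C8, and C4 is a bare methylene end. The partner is a two-carbon alkene unit, C5 and C1, with a methyl group on C5. The group on C1 is the one thing that differs: formyl in `C/C=C/C=O`, nitro in `C/C=C/[N+](=O)[O-]`. The whole formyl reaction, with its atoms labelled, is `CO/[CH:8]=[CH:3]/[CH:2]=[CH2:4].C/[CH:5]=[CH:1]/C=O>>CO[C@@H:8]1[CH:3]=[CH:2][CH2:4][C@@H:1](C=O)[C@@H:5]1C`.

Which bonds change? C4-C1 forms and C8-C5 forms, and a ring of six atoms closes in the product. C2-C3 rises to a double bond, while C4-C2, C3-C8 and C1-C5 each drop to a single bond. The varied group therefore stands directly on an atom that gains a bond.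

What should the swap do to the barrier? The forecaster reasoned that the nitro group would pull electron density out of the alkene double bond more strongly than the formyl group. It reasoned that this stronger pull would make the bond from C4 to C1 easier to form. It reasoned that the methyl group on C5 would act alike in both members. The forecaster expected the nitro member to have the lower barrier, and it guessed a definite gap between the two.

Energies are given in electronic energy at ωB97M-V/def2-TZVP//B3LYP-D3(BJ)/def2-SVP in the gas phase, unless something else is named, and a barrier is counted from the separated molecules. The blind forecast that the nitro member would have the lower barrier holds: the barrier in electronic energy above the separated molecules at ωB97M-V/def2-TZVP//B3LYP-D3(BJ)/def2-SVP in the gas phase for the nitro member, 17.7 kcal/mol, is lower than that for the formyl member, 20.1 kcal/mol. On the size of the gap, the blind forecast of 3.0 kcal/mol for the gap by which the nitro member would lie below the other, both barriers taken in electronic energy above the separated molecules at ωB97M-V/def2-TZVP//B3LYP-D3(BJ)/def2-SVP in the gas phase, came out 0.6 kcal/mol too large, which counts as a hit.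

Stated plainly from one member to the other, in the calculation the barrier in electronic energy above the separated molecules at ωB97M-V/def2-TZVP//B3LYP-D3(BJ)/def2-SVP in the gas phase of the nitro member lies 2.4 kcal/mol below that of the formyl member.

How do the two transition states compare? For the bonds and charges, bond orders are Wiberg bond orders in the IAO basis and charges are IAO charges, at B3LYP-D3(BJ)/def2-SVP. In outline, the transition state is early in both members.

The varied group stands on C1. The bond to ask about next is therefore C4-C1, the one that reaches this carbon. The two members are about the same in the share of its change in bond order that C4-C1 has made, the charge on C4, the charge on C8 and the charge on C5, all at the transition state.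

What remains is the bond at the methoxy end of the diene, and then the carbon that bears the varied group. The computed structures show that the share of its change in bond order that C8-C5 has made at the transition state of the formyl member, 44%, is larger than that at the transition state of the nitro member, 38%. On the carbon itself, the charge on C1 at the transition state of the formyl member, -0.20 e, is more negative than that at the transition state of the nitro member, -0.11 e.

Where does each step end? For the two products, the calculation finds that the reaction energy in electronic energy between the separate, relaxed molecules of the two sides at ωB97M-V/def2-TZVP//B3LYP-D3(BJ)/def2-SVP in the gas phase for the nitro member, -44.1 kcal/mol, is lower than that for the formyl member, -37.3 kcal/mol.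

And with the method that supplied the geometries? There, the barrier in electronic energy above the separated molecules at B3LYP-D3(BJ)/def2-SVP in the gas phase for the nitro member, 11.0 kcal/mol, is lower than that for the formyl member, 13.6 kcal/mol.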